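`Cl[C:5]([CH:8]=[CH2:9])=[CH2:1].CC(C)C(=O)[CH:4]=[CH2:7]`

The question is what replacing the chlorine on C5 of the diene by a fluorine does to the barrier and the transition state of its cycloaddition with `C=CC(=O)C(C)C`.

As drawn, the chloro member is `Cl[C:5]([CH:8]=[CH2:9])=[CH2:1].CC(C)C(=O)[CH:4]=[CH2:7]>>CC(C)C(=O)[C@H:4]1[CH2:9][CH:8]=[C:5](Cl)[CH2:1][CH2:7]1`, and the fluoro member has the diene `[CH2:9]=[CH:8][C:5](=[CH2:1])F` in its place. C5 carries the halogen and is bonded to C1 and C8. C4 carries the isopropyl ketone group, and C7 is the methylene end of that partner. C9 and C1 are the two ends of the diene. Two bonds form, C9-C4 and C1-C7, and a six-membered ring closes. C8-C5 rises to a double bond, while C9-C8, C5-C1 and C4-C7 each drop to a single bond. The group that changes sits on an atom that gains no new bond, right next to C1, which gains one.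

From the structures the forecaster reasoned that the ketone partner would act as the acceptor. It reasoned that the barrier would depend mainly on how nucleophilic the diene would be at C1 and C9. The forecaster thought that fluorine would withdraw severely through the bond framework and would lower the occupied pi orbitals. It thought that chlorine would withdraw far less and would leave those orbitals higher in energy. The forecaster expected the chloro member to have the lower barrier. It reasoned that a halogen in this remote position would have an attenuated effect, and it expected a definite gap between the members.

Unless something else is named, barriers are counted from the separated molecules and given in electronic energy, in the gas phase, at ωB97M-V/def2-TZVP//B3LYP-D3(BJ)/def2-SVP. The blind forecast that the chloro member would have the lower barrier holds: the barrier in electronic energy above the separated molecules at ωB97M-V/def2-TZVP//B3LYP-D3(BJ)/def2-SVP in the gas phase for the chloro member, 15.3 kcal/mol, is lower than that for the fluoro member, 16.5 kcal/mol. Set side by side, the barrier in electronic energy above the separated molecules at ωB97M-V/def2-TZVP//B3LYP-D3(BJ)/def2-SVP in the gas phase of the fluoro member lies 1.2 kcal/mol above that of the chloro member. As for the size of that gap, the blind forecast of 1.2 kcal/mol for the gap by which the chloro member would lie below the other, both barriers taken in electronic energy above the separated molecules at ωB97M-V/def2-TZVP//B3LYP-D3(BJ)/def2-SVP in the gas phase, came out exactly right, which counts as a hit.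

Now the transition state of each member. By bond order is meant the Wiberg bond order in the IAO basis, by charge the IAO charge, at B3LYP-D3(BJ)/def2-SVP. The halogen stands on C5, and C5 is bonded to C1. The forming bond to ask about is C1-C7, and then C9-C4. At the transition state of the chloro member, C1-C7 is further along than C9-C4, and C1-C7 is further along than C9-C4 at the transition state of the fluoro member. The transition state is early in both members. The charge to look at sits on C1. There, the charge on C1 at the transition state of the chloro member, -0.26 e, is more positive than that at the transition state of the fluoro member, -0.29 e. For the remaining measures of the two saddle points, the two members are about the same in the mean share of their change in bond order that the two forming bonds have made, the charge on C9, the charge on C4, the charge on C7 and the synchronicity, all at the transition state. Where the step ends, the reaction energy in electronic energy between the separate, relaxed molecules of the two sides at ωB97M-V/def2-TZVP//B3LYP-D3(BJ)/def2-SVP in the gas phase for the chloro member, -48.3 kcal/mol, is lower than that for the fluoro member, -46.9 kcal/mol. Finally, the barrier in electronic energy above the separated molecules at B3LYP-D3(BJ)/def2-SVP in the gas phase for the chloro member, 8.5 kcal/mol, is lower than that for the fluoro member, 9.6 kcal/mol.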